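Which groups sit on the reacting atoms? The drawing says: `CCC/[N:5]=[C:8](\C)[O:3][c:7]1ccccc1>>CCC[N:5]([C:8](C)=[O:3])[c:7]1ccccc1`. On the left a propyl group sits on N5 and a methyl group on C8, with a double bond between N5 and C8. O3 is joined to C8 and to C7, and C7 belongs to a phenyl ring of six carbons. On the right N5 carries the propyl group, C8 and C7, while O3 stands on C8 alone. So C7-N5 forms and C7-O3 breaks. C8-N5 drops to a single bond and O3-C8 rises to a double bond. Nothing is drawn as changing in the propyl group, in the methyl group or in the other carbons of the phenyl ring. Trust the drawing only this far: it names the bonds and leaves the route open.

As drawn, from left to right, this step is a Chapman rearrangement.

From these structures the forecaster reasoned that the lone pair of N5 would attack C7 while O3 was still attached. The forecaster reasoned that the ring would have to carry extra electron density at that stage. It expected a plain phenyl ring to give that attack no help, and it judged the climb to be costly. The forecaster reasoned that O3 could depart only once C7 had gained its new partner, so C7-N5 should form before C7-O3 breaks. The forecaster pictured a bond-making phase followed by a bond-breaking phase. The forecaster judged that the extensively formed bond to N5 and the still substantial bond to O3 should balance midway along the path.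

What follows is electronic energy at B3LYP-D3(BJ)/def2-SVP in the gas phase wherever nothing else is named, with each barrier counted from the minimum at the reactant end of the path. Bond orders are Wiberg bond orders in the IAO basis.

Where does C7 stand between N5 and O3 at the first point to check? At 2% of the stretch of the path in which the bonds change the electronic energy at B3LYP-D3(BJ)/def2-SVP in the gas phase is 18.8 kcal/mol above the minimum at the reactant end of the path, with C7-N5 at 2.23 Å (bond order 0.06), C7-O3 at 1.43 Å (0.93).

Where along the stretch does C7 meet its saddle point between O3 and N5? The transition state comes at 47% of the stretch of the path in which the bonds change. As for its position, the blind forecast that the transition state would be central holds: the two forming and breaking bonds have made 46% of their change in bond order at the transition state, on average: by that measure (under 40% early, over 60% late) it is central; where it lies on the way, in per cent of the stretch, is another measure.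

How high is the pass that C7 has to cross? The calculation finds a 40.9 kcal/mol barrier in electronic energy above the minimum at the reactant end of the path at ωB97M-V/def2-TZVP//B3LYP-D3(BJ)/def2-SVP in the gas phase. Beside that stands a 40.5 kcal/mol barrier in electronic energy above the minimum at the reactant end of the path at B3LYP-D3(BJ)/def2-SVP in the gas phase. The blind forecast of 40.0 kcal/mol for the barrier in electronic energy above the minimum at the reactant end of the path at B3LYP-D3(BJ)/def2-SVP in the gas phase came out 0.5 kcal/mol too low, which counts as a hit.

Which of C7-N5 and C7-O3 moves first? The blind forecast that C7-N5 would change before C7-O3 along the path stays open: the calculation does not settle it.

Does the path at C7 break into stages? The forecast that the path would run in two stages does not hold: along the path the bonds change in one stage.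

Where do N5 and O3 stand relative to C7 on the far side of the saddle point? At 96% of the stretch of the path in which the bonds change the electronic energy at B3LYP-D3(BJ)/def2-SVP in the gas phase is 4.8 kcal/mol above the minimum at the reactant end of the path, with C7-N5 at 1.50 Å (bond order 0.94), C7-O3 at 2.20 Å (0.05). The point at 96% of that stretch is not the path's end: its energy stands 23.5 kcal/mol above the minimum at the product end of the path. The step has a reaction energy in electronic energy between the minima at the two ends of the path at B3LYP-D3(BJ)/def2-SVP in the gas phase that comes to -18.7 kcal/mol.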